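Start with what the forecaster could see: the structures, the bonds that change, the level and the medium. What it could not see was any number of the calculation. You have the same view, so take the reaction as drawn: `C[c:1]1[n:10][n:4][cH:3][n:11][n:9]1.CS[C:2]#[CH:5]>>CS[C:2]1=[CH:5][C@H:3]2[N:4]=[N:10][C@:1]1(C)[N:9]=[N:11]2`.

As drawn, from left to right, this step is a Diels-Alder reaction of an azine with an alkyne.

Partner A is `C[c:1]1[n:10][n:4][cH:3][n:11][n:9]1`, which bears C1, C3, N4, N9, N10 and N11, and partner B is `[CH:5]#[C:2]SC`, which bears C2 and C5. Read the ring of partner A first: six members, four of them nitrogen, with the methyl group on C1 and a hydrogen on C3. Partner B carries the methylthio group on C2 and a hydrogen on C5. You can read off that two bonds form, C1-C2 and C3-C5. In the product as drawn, N9-N11 and N10-N4 are double bonds, and so is C2-C5.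

What would someone with only this view reason? The forecaster reasoned that the methylthio group would donate into the triple bond. It reasoned that C5 would carry the larger share of the nucleophilic character and that C2 would be the poorer donor. The forecaster judged C3 to be the more electrophilic and more accessible end of the ring. It thought the methyl group on C1 would donate slightly and get in the way of the approach. The forecaster concluded that C3-C5 should be the shorter of the two forming bonds at the transition state and that C1-C2 should be the longer.

How high a barrier? The forecaster thought a ring with four nitrogens would be strongly electron-poor. It expected the donor-bearing alkyne to lower the gap to that ring, and it expected an easier step than with a bare alkyne. The methyl group should work slightly against that. And the position of the transition state? The forecaster expected a strongly exothermic reaction with bonds still long at the saddle point, and it concluded that the transition state should be early.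

Now turn to the calculation. The path runs in one stage. The saddle point on it has a single imaginary frequency of 470i cm-1.

How long are the forming bonds there? The optimised structure has C1-C2 measuring 2.34 Å at the transition state. The forecast of 2.50 Å for C1-C2 came out 0.16 Å too long. The other forming bond comes next. The same geometry has C3-C5 measuring 2.09 Å. The forecast of 2.15 Å for C3-C5 came out 0.06 Å too long, which counts as a hit.

What moves at the saddle point? C1-C2 makes up 37% of the stretching of the two forming bonds in the imaginary mode, and C3-C5 makes up 63% of the stretching of the two forming bonds in the imaginary mode. Where do these two bonds end up? The calculation has C1-C2 measuring 1.50 Å at the product end of the path and C3-C5 measuring 1.49 Å.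

You are ready for energies now. Unless the sentence names something else, read every energy as electronic energy at ωB97M-V/def2-TZVP on geometries from B3LYP-D3(BJ)/def2-SVP in the gas phase and every barrier as measured from the complex of the two partners. Which pair of frontier orbitals stands closer? The gap from the HOMO of partner A to the LUMO of partner B at B3LYP-D3(BJ)/def2-SVP, 6.4 eV, is larger than the gap from the HOMO of partner B to the LUMO of partner A at B3LYP-D3(BJ)/def2-SVP, 3.2 eV.

What goes into the climb from the separated molecules? The 16.8 kcal/mol of electronic energy to distort partner A, the 11.9 kcal/mol of electronic energy to distort partner B and the electronic interaction energy of -15.4 kcal/mol between them add up to the barrier of 13.3 kcal/mol in electronic energy above the separated molecules at B3LYP-D3(BJ)/def2-SVP in the gas phase. For the climb from the complex, the calculation gives a barrier of 22.5 kcal/mol above the complex of the two partners, in electronic energy at ωB97M-V/def2-TZVP//B3LYP-D3(BJ)/def2-SVP in the gas phase. The blind forecast of 19.0 kcal/mol for the barrier in electronic energy above the complex of the two partners at ωB97M-V/def2-TZVP//B3LYP-D3(BJ)/def2-SVP in the gas phase came out 3.5 kcal/mol too low. The step as a whole carries a -36.6 kcal/mol reaction energy between the minima at the two ends of the path, in electronic energy at ωB97M-V/def2-TZVP//B3LYP-D3(BJ)/def2-SVP in the gas phase.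

Last comes the question of how far the bonds have come at the saddle point. The bond orders are of Wiberg's kind, in the IAO basis and the charges are IAO charges, at B3LYP-D3(BJ)/def2-SVP. The forming bonds show a bond order of 0.26 for C1-C2 at the transition state and a bond order of 0.35 for C3-C5. In the ring, the calculation finds a bond order of 1.59 for N9-N11 and a bond order of 1.59 for N10-N4. The alkyne carbons have a bond order of 2.39 for C2-C5. Partner B has given up 0.05 e of charge at the transition state, and partner A has taken up 0.05 e of charge at the transition state.

Put the forming bonds on a scale of progress. C1-C2 has covered 26% of the way to its product bond order at the transition state, and C3-C5 has covered 34% of the way to its product bond order. On average the two forming bonds stand at 30% of their change in bond order, and the two bonds reach a synchronicity of 0.86 at the transition state. The blind forecast that the transition state would be early holds: the transition state is early.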